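Question: which bonds change in `[CH:2]#[N+:1][CH2-:4].C[C:9](C)=[CH:6]C1CCC1>>C[C:9]1(C)[CH:2]=[N:1][CH2:4][C@@H:6]1C1CCC1`, what does each reacting atom bear, and how high is the barrier of the step? As drawn, from left to right, this step is a 1,3-dipolar cycloaddition of a nitrile ylide to an alkene. In the ylide `[CH:2]#[N+:1][CH2-:4]`, C2 bears one hydrogen and is triply bonded to N1, the atom with the formal positive charge, and C4 at the other end is a methylene group with the formal negative charge. In the alkene `C[C:9](C)=[CH:6]C1CCC1`, C9 bears two methyl groups, C6 bears one hydrogen and a cyclobutyl group, and these two carbons share the C9-C6 double bond. Two bonds form: C2-C9 between the hydrogen-bearing end of the ylide and the dimethyl carbon, and C4-C6 between the methylene end and the cyclobutyl-bearing carbon. C9-C6 drops to a single bond. New in the product `C[C:9]1(C)[CH:2]=[N:1][CH2:4][C@@H:6]1C1CCC1` is a five-membered ring. A carbon-nitrogen double bond now runs from N1 to C2, which bears one hydrogen, and the ring carries no formal charge. C9 is a quaternary ring carbon with its two methyl groups, C4 is a ring methylene, and C6 is a stereocentre bearing hydrogen and the cyclobutyl group. Barriers from the separated molecules, in electronic energy, in the gas phase, on geometries optimised at B3LYP-D3(BJ)/def2-SVP. The barrier of this step: 10.9 kcal/mol at M06-2X/def2-TZVP; 10.4 kcal/mol at ωB97M-V/def2-TZVP; the move, -0.5 kcal/mol. Eight of ten of the 250 steps of its class computed alike show a move between -0.5 kcal/mol and +0.1 kcal/mol, with a median of -0.2 kcal/mol: this step lies at the lower edge of that span. The class's median move, -0.2 kcal/mol, is slight, and the allowance is what counts; for a next step computed alike expect the barrier at ωB97M-V/def2-TZVP within 0.3 kcal/mol of its barrier at M06-2X/def2-TZVP plus the class's median: for eight of ten or more of the counted steps the allowance was enough. This step's own barriers, 10.9 kcal/mol at M06-2X/def2-TZVP and 10.4 kcal/mol at ωB97M-V/def2-TZVP, differ by 0.5 kcal/mol; with the median added the sum reads 10.7 kcal/mol and misses by 0.3 kcal/mol: within the allowance. The 250 steps counted do not include this step.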